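The bonds to be made and broken in `[H]/[N:7]=[C:1](/CO)[C:9](C)(O)[NH:5]C>>C[NH:5][C:1]1(CO)[NH:7][C:9]1(C)O` are these: N5-C1 forms, C9-N7 forms, and C9-N5 breaks. Its class: steps of two public data sets, computed anew, in which bonds between the same elements form, break and change their order in the same pattern. The reactant is an open-chain imine with no formal charge, and its reacting carbons, C1 and C9, are directly bonded to each other. C1 is the imine carbon: it carries a double bond to N7 and also bears a hydroxymethyl group. N7 has one hydrogen and no other substituent. C9 is a saturated carbon with four different neighbours: C1, a methyl group, a hydroxyl group and the nitrogen N5. N5 is a secondary amine nitrogen, and besides its bond to C9 it bears one hydrogen and one methyl group. The two nitrogens thus stand on neighbouring carbons, N7 on C1 and N5 on C9. Two bonds form and one breaks, all in the same step, while a fourth bond changes its order: C1-N7 drops to a single bond. N5 exchanges C9 for C1 as its carbon partner, and C9 takes N7 as its new neighbour. Each nitrogen keeps its hydrogen, no atom enters or leaves, and the product is an isomer of the reactant. At the saddle point the reacting atoms form a ring of four atoms. The product is an uncharged aziridine, whose new three-membered ring consists of C1, N7 and C9. C1 now bears the methylamino group, and N7 is a ring nitrogen with its one hydrogen. Geometries from B3LYP-D3(BJ)/def2-SVP; on them electronic energies in the gas phase, barriers from the minimum at the reactant end of the path. From B3LYP/def2-SVP to B3LYP-D3(BJ)/def2-SVP this step's barrier goes from 66.2 kcal/mol to 65.9 kcal/mol: by -0.3 kcal/mol. The class's own record, 101 steps computed alike: a median move of -0.6 kcal/mol, eight of ten from -1.7 kcal/mol to +0.2 kcal/mol: this step lies inside that span. For a next step of this class computed alike: add the class's median to the barrier at B3LYP/def2-SVP and allow for 1.1 kcal/mol: in eight of ten or more of these steps the sum lay that near the barrier at B3LYP-D3(BJ)/def2-SVP. For this step the sum is 65.6 kcal/mol and the barrier at B3LYP-D3(BJ)/def2-SVP 65.9 kcal/mol: 0.3 kcal/mol apart, within the allowance; without the median added the miss is 0.3 kcal/mol; this step is itself among the 101 steps counted.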